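Start with what is on the page, the ketone at the reactant end of the path, with every ring bond still in place: `C[C:2]1=[C:9](C(F)(F)F)[CH2:4][C:5](=[O:8])[CH2:3]1>>C[C:2]([C:9](C(F)(F)F)=[CH2:4])=[CH2:3].[C-:5]#[O+:8]`.

Draw it out and the reactant is a ketone in a five-membered ring. Walk round the ring from the carbonyl carbon C5. One way leads through the methylene carbon C4 to C9, which carries the trifluoromethyl group. The other way leads through the methylene carbon C3 to C2, which carries the methyl group. C2 and C9 are joined by the one double bond inside the ring, and O8 is the carbonyl oxygen on C5. On the right of the arrow the ring is gone.

As drawn, from left to right, this step is a cheletropic loss of carbon monoxide from a cyclic ketone to a diene.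

Now compare the two sides atom by atom. C4-C5 breaks and C3-C5 breaks, so C5 comes away from the carbon skeleton and takes O8 with it as carbon monoxide, drawn with a triple bond between C5 and O8. What remains is an open chain of four carbons, C3, C2, C9 and C4. C4-C9 rises to a double bond, C2-C3 rises to a double bond, and C9-C2 drops to a single bond. That makes six bonds to watch in one drawing: two that are lost and four that only change their order.

Three things are open. How high does the energy climb? Where along the path does the top lie? And do the two bonds to C5 break in one go or one after the other?

Two conventions for what comes next. Barriers are counted from the minimum at the reactant end of the path; unless something else is named they are given in electronic energy, in the gas phase, at B3LYP-D3(BJ)/def2-SVP. Bond orders are Wiberg bond orders in the IAO basis and charges are IAO charges.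

Keep an eye on C5, the one atom that has to come free of both its ring neighbours, and read the two bonds that hold it.

3% into the stretch of the path in which the bonds change, the electronic energy at B3LYP-D3(BJ)/def2-SVP in the gas phase stands at 19.3 kcal/mol above the minimum at the reactant end of the path; C4-C5 is 1.57 Å long (bond order 0.92), C3-C5 is 1.61 Å long (0.89).

Now move up the path to the top of the climb. Where is it? The transition state comes at 52% of the stretch of the path in which the bonds change, and judged by how far the bond changes have come, the transition state is central. What do the two bonds to C5 look like at that spot? 52% into the stretch of the path in which the bonds change, the electronic energy at B3LYP-D3(BJ)/def2-SVP in the gas phase stands at 55.1 kcal/mol above the minimum at the reactant end of the path; C4-C5 is 2.08 Å long (bond order 0.43), C3-C5 is 2.16 Å long (0.38).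

The climb comes out as a barrier of 55.1 kcal/mol in electronic energy above the minimum at the reactant end of the path at B3LYP-D3(BJ)/def2-SVP in the gas phase. Beside it stands a barrier of 56.9 kcal/mol in electronic energy above the minimum at the reactant end of the path at ωB97M-V/def2-TZVP//B3LYP-D3(BJ)/def2-SVP in the gas phase.

That leaves the question of sequence at C5. C4-C5 reaches half of its change at 49% of the stretch of the path in which the bonds change, and C3-C5 reaches half of its change at 45% of that stretch. C3-C5 and C4-C5 are about equally far along at the transition state. For the path as a whole, along the path the bonds change in one stage.

Past the top, the thing to look at is what still links C5 to the two carbons that held it in the ring.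

97% into the stretch of the path in which the bonds change, the electronic energy at B3LYP-D3(BJ)/def2-SVP in the gas phase stands at 39.1 kcal/mol above the minimum at the reactant end of the path; C4-C5 is 2.63 Å long (bond order 0.06), C3-C5 is 2.67 Å long (0.06). The point at 97% of that stretch is not the path's end: its energy stands 8.5 kcal/mol above the minimum at the product end of the path. The step as a whole carries a reaction energy in electronic energy between the minima at the two ends of the path at B3LYP-D3(BJ)/def2-SVP in the gas phase that comes to 30.6 kcal/mol. With the geometries unchanged, a better level, ωB97M-V/def2-TZVP, gives this step a reaction energy of +25.7 kcal/mol.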